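`c1cc([C@@H:3]2[CH:8]=[CH:7][CH2:2][N:1]=[N:4]2)co1>>c1cc(/[CH:3]=[CH:8]\[CH:7]=[CH2:2])co1.[N:4]#[N:1]`

`O=C(C(F)(F)F)[C@H:3]1[CH:8]=[CH:7][CH2:2][N:1]=[N:4]1>>O=C(C(F)(F)F)/[CH:3]=[CH:8]\[CH:7]=[CH2:2].[N:1]#[N:4]`

One class holds both reactions shown: taken from left to right as drawn, either one is a retro-Diels-Alder loss of dinitrogen from a 3,6-dihydropyridazine to a diene.

The single change between the two reactions is the group on C3: the 3-furyl group in the 3-furyl member, the trifluoroacetyl group in the trifluoroacetyl member. Left-hand side of each: one molecule, a six-membered ring holding a nitrogen-nitrogen double bond and a carbon-carbon double bond. Going round that ring, the atoms run N1, N4, C3, C8, C7, C2. Right-hand side of each: two molecules, dinitrogen from N1 and N4, and an open-chain diene running C3, C8, C7, C2. The two members are the same in what changes. C3-N4 and C2-N1 break, and these two bonds are what tie the nitrogens into the ring. C3-C8 rises to a double bond, and so does C7-C2. C8-C7 drops to a single bond. N1-N4 rises to a triple bond. Now the group's place. On the left-hand side it sits directly on C3, the ring carbon bonded to N4, so it is on an atom whose bonds change. On the right-hand side it is still on C3, now one end of the diene. The other end of the diene, C2, is a methylene end, three bonds along the chain from C3.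

Lower means more negative or less positive, and a lower member is named only where the two differ by more than 1.0 kcal/mol; either member's reaction energy is a difference between the separate, relaxed molecules of the two sides: right-hand side less left-hand side; the reaction energies compared are electronic ones, for the gas phase; reactants and products keep the structures optimised at B3LYP-D3(BJ)/def2-SVP, at whichever level their energy is computed.

For the reaction energy at B3LYP-D3(BJ)/def2-SVP the calculation returns -36.5 kcal/mol for the 3-furyl member and -38.1 kcal/mol for the trifluoroacetyl member, so that the trifluoroacetyl member lies 1.6 kcal/mol lower.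

Taken at ωB97M-V/def2-TZVP, the reaction energy is -39.5 kcal/mol in the 3-furyl member's case and -41.5 kcal/mol in the trifluoroacetyl member's: a difference of 2.0 kcal/mol, and the trifluoroacetyl member lies lower.

On paper, the trifluoroacetyl member's reaction forwards and the 3-furyl member's backwards add up to an exchange, whose energy is the trifluoroacetyl member's reaction energy less the 3-furyl member's.

From B3LYP-D3(BJ)/def2-SVP to ωB97M-V/def2-TZVP, -3.0 kcal/mol is the shift of the 3-furyl member's reaction energy and -3.4 kcal/mol that of the trifluoroacetyl member's: the difference goes from -1.6 kcal/mol to -2.0 kcal/mol, a change of 0.4 kcal/mol.

Within the class (315 counted pairs from 253 reactions), a reaction energy shifts by 4.5 kcal/mol in the median, a difference by 0.5 kcal/mol (sizes only); eight in ten differences change by 1.2 kcal/mol at most; a lower member can be named at B3LYP-D3(BJ)/def2-SVP in 240 pairs: at ωB97M-V/def2-TZVP the same member is lower in 201, the other in none, and the call is too close in 39; that count includes this pair.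

If the pair is a new one of this class, the difference at B3LYP-D3(BJ)/def2-SVP serves as the estimate at ωB97M-V/def2-TZVP, to within 1.2 kcal/mol eight times out of ten; in 201 of the 240 ranked pairs the lower member stays the same; the 0.5 kcal/mol of a difference compares with 4.5 kcal/mol for a reaction energy on its own: at least double; agreement between the two settings is counted; the accuracy of either level is a separate matter.

Carried over unchanged, this pair's difference would be off by 0.4 kcal/mol, within the 1.2 kcal/mol allowed; and the trifluoroacetyl member keeps the lower reaction energy from B3LYP-D3(BJ)/def2-SVP to ωB97M-V/def2-TZVP.

How often such an estimate holds was counted on some computed cases of the class; for further cases it may hold less often.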